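`N#Cc1cccc([N:3]=[N+:7]=[N-:8])c1.C[Se][CH:2]=[CH2:1]`

Five atoms make up the ring in which the bonds change: N3, N7 and N8 of the azide chain, and C1 and C2 of the alkene. The reaction as drawn is `N#Cc1cccc([N:3]=[N+:7]=[N-:8])c1.C[Se][CH:2]=[CH2:1]>>C[Se][C@H:2]1[N:8]=[N:7][N:3](c2cccc(C#N)c2)[CH2:1]1`. The step drawn here, read from left to right, is a 1,3-dipolar cycloaddition of an azide to an alkene. One partner is the azide `N#Cc1cccc([N:3]=[N+:7]=[N-:8])c1`, whose chain runs from N3 through the positively charged N7 to the negatively charged N8. N3 is attached to a benzene ring, and a cyano group stands on that ring in the meta position. The other partner is `[CH2:1]=[CH:2][Se]C`, an alkene with a double bond between C1 and C2. C1 is a methylene end; C2 carries one hydrogen and a selenium atom, and the selenium atom bears a methyl group. The drawing joins the termini of the chain to the two alkene carbons. Two bonds form, N3-C1 and N8-C2. C1-C2 drops to a single bond, and N3-N7 drops to a single bond as well. The product `C[Se][C@@H:2]1[CH2:1][N:3](c2cccc(C#N)c2)[N:7]=[N:8]1` holds a five-membered ring of three nitrogen atoms and two carbon atoms, with a double bond between N7 and N8 and no formal charges left on the chain. The aryl group stays on N3, and the selenium atom stays on C2.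

Two conventions come in here. Unless something else is named, barriers are counted from the complex of the two partners and given in electronic energy, in the gas phase, at B3LYP-D3(BJ)/def2-SVP. Throughout, the bond orders are of Wiberg's kind, in the IAO basis. The atoms to look at are N3 with C1 and N8 with C2: once 3% of the stretch of the path in which the bonds change lies behind, the electronic energy at B3LYP-D3(BJ)/def2-SVP in the gas phase has come to 12.0 kcal/mol above the complex of the two partners; N3-C1 measures 2.50 Å (bond order 0.06), N8-C2 measures 2.66 Å (0.05).

Where does the transition state lie? The transition state is reached at 45% of the stretch of the path in which the bonds change. How high does it stand? The calculation gives a barrier of 21.5 kcal/mol above the complex of the two partners, in electronic energy at B3LYP-D3(BJ)/def2-SVP in the gas phase, beside a barrier of 25.4 kcal/mol above the complex of the two partners, in electronic energy at ωB97M-V/def2-TZVP//B3LYP-D3(BJ)/def2-SVP in the gas phase. How far have the two forming bonds come at that point? The two forming bonds have made 35% of their change in bond order at the transition state, on average: by that measure (under 40% early, over 60% late) it is early; where it lies on the way, in per cent of the stretch, is another measure.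

Do N8-C2 and N3-C1 change together or one after the other? Along the path N8-C2 and N3-C1 change together. Along the path the bonds change in one stage. Bond by bond, N3-C1 reaches half of its change at 56% of the stretch of the path in which the bonds change, and N8-C2 reaches half of its change at 56% of that stretch.

Back at the same atoms, N3 with C1 and N8 with C2, once 99% of the stretch of the path in which the bonds change lies behind, the electronic energy at B3LYP-D3(BJ)/def2-SVP in the gas phase has come to 12.3 kcal/mol below the complex of the two partners; N3-C1 measures 1.57 Å (bond order 0.91), N8-C2 measures 1.55 Å (0.96). The point at 99% of that stretch is not the path's end: its energy stands 9.1 kcal/mol above the minimum at the product end of the path. The step as a whole has a reaction energy that comes to -21.4 kcal/mol between the minima at the two ends of the path, in electronic energy at B3LYP-D3(BJ)/def2-SVP in the gas phase.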